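Start at the reactant end of the path, with the two molecules as drawn: `[H]/N=[C:6](/N)[CH:5]=O.C[CH2:8]C>>C[CH:8](C)[CH:5]=O.[H]/N=[CH:6]/N`.

On the left stands a small molecule built around C6. That carbon carries a doubly bonded imine nitrogen, an amino group and the formyl carbon C5, which holds its oxygen and one hydrogen of its own. Beside it lies propane, whose central carbon C8 carries two methyl groups, one other hydrogen and H8.

Which bonds must change? Reading the two sides against each other settles that. C6-C5 breaks and C8-H8 breaks. H8-C6 forms and C8-C5 forms. The formyl group has gone from C6 to C8, the hydrogen H8 from C8 to C6, and both nitrogen atoms stay on C6. The atoms C5, C6, H8 and C8 are the reacting atoms, and at the transition state they form a ring of four atoms.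

That leaves several questions open. How do the four bonds stand partway up the path? Where does the transition state lie, and how high? Do the bonds change together or one after the other?

Energies are given in electronic energy at B3LYP-D3(BJ)/def2-SVP in the gas phase, unless something else is named, and a barrier is counted from the complex of the two partners. Throughout, the bond orders are of Wiberg's kind, in the IAO basis and the charges are IAO charges.

The four bonds of the ring are the things to watch on the climb, the two that are going and the two that are coming. How do they stand partway up? 50% into the stretch of the path in which the bonds change, the electronic energy at B3LYP-D3(BJ)/def2-SVP in the gas phase stands at 65.1 kcal/mol above the complex of the two partners; H8-C6 is 1.85 Å long (bond order 0.04), C8-C5 is 2.01 Å long (0.25), C8-H8 is 1.14 Å long (0.56), C6-C5 is 1.84 Å long (0.66).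

The eye now goes to the top of the climb. Where does the transition state lie? The transition state lies at 61% of the stretch of the path in which the bonds change, and judged by how far the bond changes have come, the transition state is central.

How high does it stand? The calculation finds a barrier in electronic energy above the complex of the two partners at B3LYP-D3(BJ)/def2-SVP in the gas phase that comes to 79.4 kcal/mol. Beside it stands a barrier in electronic energy above the complex of the two partners at ωB97M-V/def2-TZVP//B3LYP-D3(BJ)/def2-SVP in the gas phase that comes to 81.5 kcal/mol.

At that saddle point, which of the two new bonds has come further? At the transition state, C8-C5 is further along than H8-C6. And how does the bond that is going at C8 compare with the new one at C5? C8-H8 is further along than C8-C5 at the transition state.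

In what order do the bonds change? Along the path the bonds change in one stage. For the two bonds at C5, C6-C5 reaches half of its change at 58% of the stretch of the path in which the bonds change, and C8-C5 reaches half of its change at 61% of that stretch. Along the path C6-C5 and C8-C5 change together.

Past the transition state, attention moves to H8 and the carbon C6 that receives it. What does the ring look like there? 76% into the stretch of the path in which the bonds change, the electronic energy at B3LYP-D3(BJ)/def2-SVP in the gas phase stands at 56.6 kcal/mol above the complex of the two partners; H8-C6 is 1.11 Å long (bond order 0.67), C8-C5 is 1.77 Å long (0.80), C8-H8 is 1.88 Å long (0.02), C6-C5 is 2.08 Å long (0.16). The point at 76% of that stretch is not the path's end: its energy stands 59.4 kcal/mol above the minimum at the product end of the path. The calculation gives a reaction energy in electronic energy between the minima at the two ends of the path at B3LYP-D3(BJ)/def2-SVP in the gas phase that comes to -2.8 kcal/mol.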